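The bond to be made and the bonds that change their order all stand between labelled atoms of the reaction `c1ccc([C:9]#[N+:2][N-:8][C:7](c2ccncc2)=[O:6])cc1>>c1ccc(-[c:9]2[o:6][c:7](-c3ccncc3)[n:8][n:2]2)cc1`. The step drawn here, read from left to right, is a ring closure of an N-acyl nitrile imine to a 1,3,4-oxadiazole. The reactant is an open chain of five labelled atoms, running C9, N2, N8, C7, O6, with a ring at each carbon. C9 carries an unsubstituted phenyl ring and is joined to N2 by a triple bond. N2 bears a formal positive charge and its neighbour N8 a formal negative charge, and the molecule as a whole is neutral. N8 is tied by a single bond to C7, the carbon of a carbonyl group whose oxygen is O6. C7 also bears a pyridine ring, attached through the ring carbon opposite the ring nitrogen. Neither ring has a further substituent, and none of the five labelled atoms bears hydrogen. The one bond that forms is C9-O6, between the oxygen at one end of the chain and the carbon at the other. No bond breaks in the drawing: the five atoms stay linked in their sequence, and the three other changes are changes of order. C9-N2 drops to a double bond, N8-C7 rises to a double bond, and C7-O6 drops to a single bond. The nitrogen-nitrogen bond is drawn single on both sides. The product is a neutral molecule, and what is new in it is a five-membered ring of O6, C7, N8, N2 and C9: O6 now bears two carbons, C9 holds the phenyl ring, C7 holds the pyridine ring, and each nitrogen is bonded to one ring carbon and to the other nitrogen. B3LYP-D3(BJ)/def2-SVP, gas phase, for energies, geometries and harmonic frequencies alike; in this class one molecule passes through the saddle point, and both barriers count from the reactant at its lowest located minimum. The energy that vibrations keep at absolute zero, the zero-point energy, differs between starting point and saddle point: that difference is added. In electronic energy 6.7 kcal/mol, with zero-point energy 6.3 kcal/mol: this reaction's correction comes to -0.4 kcal/mol. 97 reactions counted for the class: a median correction of -0.4 kcal/mol, four in five between -0.5 kcal/mol and -0.3 kcal/mol. What to try on a further reaction of the class: take off 0.4 kcal/mol, allow a margin of 0.1 kcal/mol; at least four cases in five stayed inside that. Here: 6.3 kcal/mol with the median correction, 6.3 kcal/mol by the calculation: 0.0 kcal/mol apart, inside the margin.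

How often such an estimate holds was counted on some computed cases of the class; for further cases it may hold less often.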